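Let us walk this one from the left, and you keep your eyes on four atoms and a bromine. At the reactant end you have two species side by side: the alkoxide `CC(C)(C)[O-:9]`, whose negative charge is drawn on O9, and the bromide `[CH3:3][CH2:5][Br:1]`. In the second molecule C3 carries the hydrogen H3, C3 is joined to C5, and C5 holds Br1. Now look at the right-hand side: `CC(C)(C)[OH:9]`, `[CH2:3]=[CH2:5]` and `[Br-:1]`.

What has to happen to get there? O9-H3 forms. H3-C3 breaks. C5-Br1 breaks. And C3-C5 rises to a double bond. The shape of the transition state in the calculation is anti.

That leaves you with things the drawing cannot tell. Where along the path does the transition state lie? How high is it? Does the hydrogen leave its carbon while oxygen takes it up, or are these separate events?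

Two conventions, then we go. On the bookkeeping of bonds, by bond order is meant the Wiberg bond order in the IAO basis, by charge the IAO charge. On energies, what follows is electronic energy at B3LYP-D3(BJ)/ma-def2-SVP (with p functions on hydrogen) in a conductor-like polarizable continuum model of acetonitrile wherever nothing else is named, with each barrier counted from the complex of the two partners; the geometries were optimised in that medium too.

Start where the stretch opens and ask how close O9 stands to H3, and what state the two bonds that must break are in. In the computed path, 2% into the stretch of the path in which the bonds change, the electronic energy at B3LYP-D3(BJ)/ma-def2-SVP (with p functions on hydrogen) in a conductor-like polarizable continuum model of acetonitrile stands at 1.1 kcal/mol above the complex of the two partners; O9-H3 is 1.86 Å long (bond order 0.09), H3-C3 is 1.12 Å long (0.83), C5-Br1 is 2.03 Å long (0.91).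

Where is the top? The calculation finds that the transition state comes at 31% of the stretch of the path in which the bonds change. Look at the three bonds at that very place: 31% into the stretch of the path in which the bonds change, the electronic energy at B3LYP-D3(BJ)/ma-def2-SVP (with p functions on hydrogen) in a conductor-like polarizable continuum model of acetonitrile stands at 6.4 kcal/mol above the complex of the two partners; O9-H3 is 1.44 Å long (bond order 0.28), H3-C3 is 1.26 Å long (0.59), C5-Br1 is 2.29 Å long (0.61). And how do the two breaking bonds compare there? By the bond orders, at the transition state, C5-Br1 and H3-C3 are about equally far along.

How high is that, stated as a barrier? The path's own level yields a 6.4 kcal/mol barrier in electronic energy above the complex of the two partners at B3LYP-D3(BJ)/ma-def2-SVP (with p functions on hydrogen) in a conductor-like polarizable continuum model of acetonitrile. A second energy on the same geometries comes out as an 11.4 kcal/mol barrier in electronic energy above the complex of the two partners at ωB97M-V/def2-TZVP//B3LYP-D3(BJ)/ma-def2-SVP (with p functions on hydrogen) in a conductor-like polarizable continuum model of acetonitrile.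

Now your question about the hydrogen. It sits between a carbon and an oxygen, so you want to know how its two bonds are timed. The answer from the path is that along the path H3-C3 and O9-H3 change together. Does the profile show any pause on the way? In the calculation, the path has a single stage.

Last, go on toward the product end. Look at how the hydrogen now sits on O9, how distant it is from C3, and where Br1 stands relative to C5. There, 74% into the stretch of the path in which the bonds change, the electronic energy at B3LYP-D3(BJ)/ma-def2-SVP (with p functions on hydrogen) in a conductor-like polarizable continuum model of acetonitrile stands at 22.1 kcal/mol below the complex of the two partners; O9-H3 is 0.98 Å long (bond order 0.76), H3-C3 is 1.87 Å long (0.08), C5-Br1 is 2.74 Å long (0.07).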